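`N#C[C:4]1(C#N)[CH2:3][N:7]1c1ccc(-c2ccco2)cc1`

The reactant is a three-membered ring of two carbons and one nitrogen. In the labelled drawing, C4 carries two cyano groups, C3 is a methylene group, and N7 bears a phenyl ring with a furan ring at its para position. C4 and C3 are joined in the ring, as are C3 and N7, and N7 and C4. The step as drawn is written `N#C[C:4]1(C#N)[CH2:3][N:7]1c1ccc(-c2ccco2)cc1>>N#C[C-:4](C#N)[N+:7](c1ccc(-c2ccco2)cc1)=[CH2:3]`. The step drawn here, read from left to right, is a ring opening of an aziridine to an azomethine ylide.

Comparing the two sides, C4-C3 breaks, and N7-C3 rises to a double bond. On the left-hand side no formal charges are drawn. On the right-hand side, N7 carries a formal positive charge and C4 a formal negative charge, and both cyano groups stay on C4. The phenyl ring and its furan ring stay on N7. The open questions concern the path between these two drawings: how the energy runs and where the saddle point stands.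

Two conventions belong to everything that comes next. The level is B3LYP-D3(BJ)/def2-SVP in the gas phase and the energies are given in electronic energy, unless something else is named; a barrier is counted from the minimum at the reactant end of the path. By bond order is meant the Wiberg bond order in the IAO basis, by charge the IAO charge.

The bond to look at is C4-C3, between the carbon with the two cyano groups and the methylene carbon. What are its length and bond order partway along the path? 25% into the stretch of the path in which the bonds change, the electronic energy at B3LYP-D3(BJ)/def2-SVP in the gas phase stands at 15.5 kcal/mol above the minimum at the reactant end of the path; C4-C3 is 1.74 Å long (bond order 0.78).

Where, then, does the change in C4-C3 reach its midpoint? C4-C3 reaches half of its change at 58% of the stretch of the path in which the bonds change.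

The saddle point comes next. In the calculation, the path has a single stage. Where does the transition state lie? The transition state lies at 63% of the stretch of the path in which the bonds change. Judged by how far the bond changes have come, the transition state is central.

How high is it? The step carries a barrier of 24.0 kcal/mol in electronic energy above the minimum at the reactant end of the path at B3LYP-D3(BJ)/def2-SVP in the gas phase. Beside it stands a barrier of 32.1 kcal/mol in electronic energy above the minimum at the reactant end of the path at ωB97M-V/def2-TZVP//B3LYP-D3(BJ)/def2-SVP in the gas phase.

Past the saddle point, the bond to look at is again C4-C3. What are its length and bond order close to the end of the stretch in which the bonds change? 99% into the stretch of the path in which the bonds change, the electronic energy at B3LYP-D3(BJ)/def2-SVP in the gas phase stands at 19.3 kcal/mol above the minimum at the reactant end of the path; C4-C3 is 2.19 Å long (bond order 0.26).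

The point at 99% of that stretch is not the path's end: its energy stands 21.2 kcal/mol above the minimum at the product end of the path. Over the whole step, the calculation finds a reaction energy of -1.9 kcal/mol in electronic energy between the minima at the two ends of the path at B3LYP-D3(BJ)/def2-SVP in the gas phase. On the same geometries the more reliable ωB97M-V/def2-TZVP gives this step a reaction energy of +6.4 kcal/mol. In electronic energy the step is therefore uphill, not downhill.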